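Before trusting any number, read the drawing: `C1(/[C@H](CC[N:6](C1)C)C(c1cc2c([nH]1)cccc2)=C)=C\CO.[CH2:7](C=C)[Br:1]>>C=C[CH2:7][N@@+:6]1(C)CC[C@H](C(=C)c2cc3ccccc3[nH]2)/C(=C/CO)C1.[Br-:1]`. N6 is a ring nitrogen of the substrate; it bears a methyl group and two ring methylene carbons, and it has no hydrogen. C7 is a methylene carbon bearing Br1 and a vinyl group. The substrate also carries a hydroxyl group and an indole, and neither stands on N6 or next to it. N6-C7 forms and C7-Br1 breaks; the product has a positive formal charge on N6, beside a bromide ion. The step is a substitution of halide by a tertiary amine.

Three atoms need watching: N6, C7 and Br1. How far apart are they at the saddle point? How far has each bond changed there? What is the barrier?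

Any comparison needs reference lengths: the calculation yields C7-Br1 of length 1.96 Å in the path's first minimum, and on the other side N6-C7 at 1.52 Å at the product end. Between these two pictures stands a structure with an N6-C7 separation of 1.99 Å and C7-Br1 at 2.55 Å at the transition state. How do the three atoms line up there? The calculation places N6-C7-Br1 at 164° in the transition structure.

Lengths alone leave the question of bond change open. Here, GFN2-xTB provided both the charges and the Wiberg bond orders. The two bonds carry an N6-C7 bond order of 0.35 at the saddle beside a C7-Br1 bond order of 0.45. Where has charge gone between the partners? The substrate has given up charge at the transition state, and the allyl bromide has taken up charge at the transition state.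

How high is the barrier, then? For this, the zero is the partners' complex, in gas-phase free energy (low modes treated after Grimme, 1 atm and 298 K), except where stated. Behind both energies and geometries stands OrbMol v2, a neural network potential. The step carries a 26.1 kcal/mol barrier. The barrier comes from one starting conformer. The potential was fitted to ωB97M-V in def2-TZVPD.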